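In `CO[C:2](C)=[CH2:1].C[C:5](=[O:9])[O:4][OH:6]>>CO[C@@:2]1(C)[CH2:1][O:6]1.C[C:5]([OH:9])=[O:4]`, three bonds have to be made, C1-O6, C2-O6 and H6-O9, and two have to be broken, O6-H6 and O6-O4. The step drawn here, read from left to right, is an epoxidation of an alkene by a peracid (the Prilezhaev reaction). What can be read off the drawing alone? O6 leaves the peroxy unit of `C[C:5](=[O:9])[O:4][OH:6]` and closes a three-membered ring with C1 and C2 in `CO[C@@:2]1(C)[CH2:1][O:6]1`; C1-C2 drops to a single bond. H6 ends on O9 in `C[C:5](=[O:4])[OH:9]`, where C5-O9 drops to a single bond and O4-C5 rises to a double bond.

The drawing says nothing about energy, so two things remain open. How high is the saddle point between these two sides, and how much does that height depend on the level used? Does the reaction energy depend on it too?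

The saddle point and the minima on both sides were optimised at B3LYP-D3(BJ)/def2-SVP. Every other level below is a single point on those geometries. What follows is electronic energy at B3LYP-D3(BJ)/def2-SVP in the gas phase wherever nothing else is named, with each barrier counted from the separated molecules.

What does the geometry's own level say about the height? The calculation gives a barrier of 7.4 kcal/mol in electronic energy above the separated molecules at B3LYP-D3(BJ)/def2-SVP in the gas phase. And the two ends of the step? For them it has a -47.2 kcal/mol reaction energy in electronic energy between the separate, relaxed molecules of the two sides at B3LYP-D3(BJ)/def2-SVP in the gas phase.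

Is that height tied to the dispersion term? To test that, the term is taken off and the basis set stays. This single point yields a barrier of 11.6 kcal/mol in electronic energy above the separated molecules at B3LYP/def2-SVP//B3LYP-D3(BJ)/def2-SVP in the gas phase. Its counterpart for the two ends of the step is a -47.2 kcal/mol reaction energy in electronic energy between the separate, relaxed molecules of the two sides at B3LYP/def2-SVP//B3LYP-D3(BJ)/def2-SVP in the gas phase. What part of the barrier belongs to that term alone? At B3LYP-D3(BJ)/def2-SVP, in electronic energy, the D3(BJ) dispersion term lowers the barrier, counted from the separated molecules, by 4.2 kcal/mol.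

One question is left: what comes out with another functional and another basis set at once, on the same structures? Here the saddle point stands at a barrier of 19.1 kcal/mol in electronic energy above the separated molecules at ωB97X-D/def2-TZVP//B3LYP-D3(BJ)/def2-SVP in the gas phase. The two ends of the step are separated by a -49.6 kcal/mol reaction energy in electronic energy between the separate, relaxed molecules of the two sides at ωB97X-D/def2-TZVP//B3LYP-D3(BJ)/def2-SVP in the gas phase. Going from B3LYP-D3(BJ)/def2-SVP to ωB97X-D/def2-TZVP//B3LYP-D3(BJ)/def2-SVP, in electronic energy in the gas phase, raises the barrier, counted from the separated molecules, by 11.7 kcal/mol.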